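On seeing `[H]/N=[C:2](C)\[CH:6]=[CH:9]/[O:4]C` beside `[H]/N=[C:2](/C)[O:4]C` and `[CH:9]#[CH:6]`, the forecaster pictured a single fragmentation through a ring of four atoms. The structures as drawn set the task. The methoxy oxygen O4 sits on the vinylic carbon C9, and C9 is joined by a double bond to C6, which in turn is bonded to the imine carbon C2. In the products O4 is attached to C2, and C6 and C9 leave as the two carbons of the alkyne. Hence C2-O4 forms, while C2-C6 breaks and C9-O4 breaks. The atoms C2, C6, C9 and O4 are the only ones whose bonding changes. The two methyl groups, one on C2 and one on O4, are bonded in the same way on both sides of the equation.

The forecaster reasoned that a shift of oxygen across such a small ring should be orbitally disfavoured. It reasoned that the overlap between the oxygen lone pair and the imine carbon would be poor while the bond to C6 was still present. Some help was expected from the imine nitrogen, which was thought to take up electron density set free at C2. Further help was expected from the oxygen, which would keep a lone pair to share during its migration. The forecaster judged that breaking a carbon-carbon and a carbon-oxygen single bond in one step would be costly all the same. It also expected the reaction to cost energy, because the alkyne was thought to be a poor energetic sink next to the conjugated starting material. From these two arguments the forecaster concluded that the barrier should be that of a thermal fragmentation. The forecaster inferred that the transition state would lie on the product side. The new bond to oxygen was expected to be fairly short though unfinished, and the old one should be stretched beyond a normal single bond.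

The geometry comes before the energies. The optimised reactant has a C9-O4 distance of 1.35 Å at the reactant end of the path and a C2-C6 distance of 1.48 Å. At the saddle point the new bond is found with a C2-O4 distance of 1.58 Å at the transition state, against a C2-O4 distance of 1.36 Å at the product end of the path. For this contact, the blind forecast of 1.95 Å for C2-O4 at the transition state came out 0.37 Å too long. The departing oxygen shows a C9-O4 distance of 1.59 Å. The forecast of 1.85 Å for C9-O4 came out 0.26 Å too long. The carbon-carbon bond that is given up has a C2-C6 distance of 2.36 Å.

How far has each bond come at this point? A convention is needed here: by bond order is meant the Wiberg bond order in the IAO basis, by charge the IAO charge, at B3LYP-D3(BJ)/def2-SVP. In these terms C2-C6 stands at 81% of its change in bond order at the transition state, and C2-O4 stands at 63% of its change in bond order. For the old bond to oxygen, C9-O4 stands at 41% of its change in bond order. Across the set, the three forming and breaking bonds have made 62% of their change in bond order on average. On the place of the saddle point along the path, the blind forecast that the transition state would be late holds: the transition state is late.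

The remaining question is how high the saddle point lies. For the energies, barriers are counted from the minimum at the reactant end of the path; unless something else is named they are given in electronic energy, in the gas phase, at ωB97M-V/def2-TZVP//B3LYP-D3(BJ)/def2-SVP. Between the two ends the calculation finds a reaction energy of 32.3 kcal/mol in electronic energy between the minima at the two ends of the path at ωB97M-V/def2-TZVP//B3LYP-D3(BJ)/def2-SVP in the gas phase. The climb itself comes out as a barrier in electronic energy above the minimum at the reactant end of the path at ωB97M-V/def2-TZVP//B3LYP-D3(BJ)/def2-SVP in the gas phase that comes to 94.0 kcal/mol. As to its height, the blind forecast of 64.0 kcal/mol for the barrier in electronic energy above the minimum at the reactant end of the path at ωB97M-V/def2-TZVP//B3LYP-D3(BJ)/def2-SVP in the gas phase came out 30.0 kcal/mol too low.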